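Which bonds change in the step drawn here, and what does the calculation give for it?

Next to the reacting atoms of `COC(=O)[C:9]1=[C:5](c2ccc(Cl)cc2)[CH2:6][C:3](=[O:7])[CH2:8]1>>COC(=O)[C:9]([C:5](c1ccc(Cl)cc1)=[CH2:6])=[CH2:8].[C-:3]#[O+:7]` stand a methyl ester group on C9 and a para-chlorophenyl group on C5, while C3 carries the carbonyl oxygen O7 and C6 and C8 are methylene carbons. The step drawn here, read from left to right, is a cheletropic loss of carbon monoxide from a cyclic ketone to a diene.

The reactant `COC(=O)[C:9]1=[C:5](c2ccc(Cl)cc2)[CH2:6][C:3](=[O:7])[CH2:8]1` is a ketone with a five-membered ring, which runs from C3 through C6, C5, C9 and C8 and back to C3. Its one ring double bond joins C5 and C9. Neither C5 nor C9 bears hydrogen, and C6 and C8 bear two hydrogens each. The ester's carbonyl carbon is attached directly to C9, and its second oxygen carries the methyl group. The chlorine stands on the aryl ring para to the carbon bonded to C5.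

Two molecules stand on the product side. The open-chain diene `[CH2:8]=[C:9]([C:5](=[CH2:6])c1ccc(Cl)cc1)C(=O)OC` has the carbon chain C6, C5, C9, C8, with C6 and C8 as its methylene ends. The other product, `[C-:3]#[O+:7]`, is carbon monoxide, built from C3 and O7.

Two bonds break, C6-C3 and C8-C3, and the five-membered ring is gone. No pair of atoms that was unbonded in the ketone is bonded on the product side. C6-C5 rises to a double bond, C9-C8 rises to a double bond, and C5-C9 drops to a single bond. C3-O7 is drawn double in the ketone and triple in carbon monoxide, with a formal negative charge on C3 and a formal positive charge on O7.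

All energies are electronic energies in the gas phase; only the level of the energy changes: the geometries are those of B3LYP-D3(BJ)/def2-SVP; a reaction energy is the difference between the separate, relaxed molecules of the two sides. For this step the calculation gives a reaction energy of 32.4 kcal/mol at B3LYP-D3(BJ)/def2-SVP and of 25.2 kcal/mol at ωB97M-V/def2-TZVP, a shift of -7.2 kcal/mol. Within the class, over 454 counted steps, the shift has its median at -4.6 kcal/mol; -6.5 kcal/mol to -3.4 kcal/mol holds eight of ten; this step is among those counted and lies under that span. For a further step in this class, its reaction energy at B3LYP-D3(BJ)/def2-SVP less 4.6 kcal/mol stands for the one at ωB97M-V/def2-TZVP; the margin is 1.9 kcal/mol (how far the span above reaches from its median); that margin is on the change of level alone. Applied to this step, the rule turns 32.4 kcal/mol into 27.8 kcal/mol (less 4.6 kcal/mol); at ωB97M-V/def2-TZVP the calculation gives 25.2 kcal/mol; 2.6 kcal/mol apart, outside the margin.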